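`C=[C:1]1[C:2](=O)C[CH:8]=[C:7]1O`

The bonds that change lie in a ring of four atoms at the saddle point: C1, C2, C8 and C7. The whole step is `C=[C:1]1[C:2](=O)C[CH:8]=[C:7]1O>>C=[C:1]=[C:7](O)[CH:8]1C[C:2]1=O`. In the reactant `C=[C:1]1[C:2](=O)C[CH:8]=[C:7]1O`, a five-membered carbocycle carries an exocyclic methylene group on C1, a ketone at C2 and a hydroxyl group on C7, and a methylene unit links C2 to C8. Going to the product `C=[C:1]=[C:7](O)[CH:8]1C[C:2]1=O`, C2-C1 breaks and C2-C8 forms, so the acyl carbon C2 passes from one end of the C1, C7, C8 chain to the other. C7-C8 drops to a single bond, and C7-C1 rises to a double bond. C1 then holds two cumulated double bonds, and C2, C8 and the methylene unit between them close a three-membered ring that keeps the ketone.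

What a reader of the drawn structures cannot settle is the energy. How high does the saddle point of this acyl shift stand above the reactant? What does the product minimum cost against the reactant minimum? And how much do both answers move when the level of theory is changed while the geometries are kept? The convention comes ahead of the numbers: barriers are counted from the minimum at the reactant end of the path; unless something else is named they are given in electronic energy, in the gas phase, at B3LYP-D3(BJ)/def2-SVP.

For the climb itself, the calculation gives an 87.2 kcal/mol barrier in electronic energy above the minimum at the reactant end of the path at B3LYP-D3(BJ)/def2-SVP in the gas phase. Across the step as a whole it finds a 60.7 kcal/mol reaction energy in electronic energy between the minima at the two ends of the path at B3LYP-D3(BJ)/def2-SVP in the gas phase.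

The nearest variation keeps the saddle point and both minima as they were optimised and asks the same two questions again. The result is an 86.4 kcal/mol barrier in electronic energy above the minimum at the reactant end of the path at B3LYP/def2-SVP//B3LYP-D3(BJ)/def2-SVP in the gas phase. Stated as a difference, at B3LYP-D3(BJ)/def2-SVP, in electronic energy, the D3(BJ) dispersion term moves the barrier, counted from the minimum at the reactant end of the path, by 0.8 kcal/mol, which counts as about the same. The companion value for the two minima is a 59.0 kcal/mol reaction energy in electronic energy between the minima at the two ends of the path at B3LYP/def2-SVP//B3LYP-D3(BJ)/def2-SVP in the gas phase.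

One further variation remains, and the structures are once more left untouched. Here the step shows a 58.9 kcal/mol reaction energy in electronic energy between the minima at the two ends of the path at ωB97M-V/def2-TZVP//B3LYP-D3(BJ)/def2-SVP in the gas phase. The saddle point comes out with an 88.5 kcal/mol barrier in electronic energy above the minimum at the reactant end of the path at ωB97M-V/def2-TZVP//B3LYP-D3(BJ)/def2-SVP in the gas phase. As for the shift, going from B3LYP-D3(BJ)/def2-SVP to ωB97M-V/def2-TZVP//B3LYP-D3(BJ)/def2-SVP, in electronic energy in the gas phase, raises the barrier, counted from the minimum at the reactant end of the path, by 1.3 kcal/mol.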